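`C[C:1]1=[CH:11][CH2:6][CH:8]=[C:2](c2ccc(Cl)cc2)[CH2:7]1`

H6-H7 has to be made, and C6-H6 and C7-H7 have to be broken, in `C[C:1]1=[CH:11][CH2:6][CH:8]=[C:2](c2ccc(Cl)cc2)[CH2:7]1>>C[c:1]1[cH:11][cH:6][cH:8][c:2](-c2ccc(Cl)cc2)[cH:7]1.[H][H]`. As drawn, from left to right, this step is a loss of dihydrogen from a cyclohexa-1,4-diene to an arene.

The reactant `C[C:1]1=[CH:11][CH2:6][CH:8]=[C:2](c2ccc(Cl)cc2)[CH2:7]1` is a six-membered carbon ring, with its atoms running C1, C11, C6, C8, C2 and C7 around the ring. It has two drawn double bonds, C11-C1 and C2-C8. Between these double bonds stand the two ring methylene carbons, C6 and C7, and two ring atoms separate them on either way around the ring. C6 carries H6 and a second hydrogen, and it is bonded to C11 and C8, each of which bears one hydrogen. C7 carries H7 and a second hydrogen, and it is bonded to C1 and C2, the two ring carbons with substituents. C1 bears a methyl group. C2 bears a phenyl ring with chlorine para to the ring junction, and none of the bonds of that phenyl ring is among those that change. H6 and H7 thus start on different carbons, with no bond between them in the reactant.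

The four ring bonds to the methylene carbons, C6-C11, C6-C8, C1-C7 and C7-C2, each gain double-bond character. In the product `C[c:1]1[cH:11][cH:6][cH:8][c:2](-c2ccc(Cl)cc2)[cH:7]1`, these four and the two drawn double bonds of the reactant make up a new benzene ring. C6 and C7 each bear one hydrogen there, and the methyl group on C1 and the chlorophenyl group on C2 stand meta to each other across C7. H6 and H7 leave as dihydrogen, `[H][H]`.

Both barriers are electronic energies in the gas phase, counted from the reactant at its lowest located minimum, on geometries from B3LYP-D3(BJ)/def2-SVP. From M06-2X/def2-TZVP to ωB97M-V/def2-TZVP this step's barrier goes from 50.9 kcal/mol to 49.9 kcal/mol: by -1.0 kcal/mol. In its class, 73 steps computed alike, the same change comes to -0.7 kcal/mol in the median and to between -0.9 kcal/mol and -0.4 kcal/mol in eight of ten: this step lies under the lower end of that span. The barrier at M06-2X/def2-TZVP with the class's median added came within 0.3 kcal/mol of the barrier at ωB97M-V/def2-TZVP in eight of ten or more of these steps: allow for as much on a next step of the class. For this step the sum is 50.2 kcal/mol and the barrier at ωB97M-V/def2-TZVP 49.9 kcal/mol: 0.3 kcal/mol apart, within the allowance; the allowance is the longer of the span's two sides, so a step beyond the span's nearer end can still lie within the allowance; without the median added the miss is 1.0 kcal/mol; this step is itself among the 73 steps counted.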